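`c1(C)cc(Cl)ccc1-c1cc[c:2]([NH:6][C:7](=[O:4])[N:3]2[CH2:5]c3c(C[CH2:1]2)c(ccc3N2CCN(CC2)C)SC)nc1`

The urea carbon C7 carries the carbonyl oxygen O4, the nitrogen N6 and the ring nitrogen N3. N6 bears a hydrogen and a pyridine ring, and N3 bears the methylene carbons C1 and C5, which belong to a saturated ring fused to a benzene ring. `c1(C)cc(Cl)ccc1-c1cc[c:2]([NH:6][C:7](=[O:4])[N:3]2[CH2:5]c3c(C[CH2:1]2)c(ccc3N2CCN(CC2)C)SC)nc1` The moving part is the bond C7-N3, which joins the urea to that saturated ring. C5 is bonded directly to the benzene ring, and C1 reaches it through one further methylene group. The benzene ring also carries a methylthio group and a methylpiperazine ring, and the pyridine ring carries a chloro-substituted methylphenyl ring. No bond forms or breaks: this is a turn about the bond from carbon to nitrogen in a urea. The two carbons on N3 remain tied together by the ring throughout the motion. The source of geometries and energies is a neural network potential named OrbMol v2.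

The forecast was made with the drawing, the type of step and a note on the start in hand, and with no number. The forecaster took the partial double bond of C7-N3 to arise from donation of the N3 lone pair into the carbonyl, and reasoned that at the saddle point N3 would turn perpendicular to the urea plane and pyramidalize, losing that donation while C7 drew more strongly on N6. Sharing the resonance between two nitrogens pointed to a barrier below that of an amide, but the electron-poor pyridine ring on N6 competed for its lone pair, which left N3 a larger share and placed the barrier slightly above that of a simple alkyl urea. C1 and C5 both seemed small and tied back in the ring, which promised little ground-state strain to relieve on twisting, and start and end forms nearly equal in energy apart from remote ring asymmetry. The N6 hydrogen and the pyridine nitrogen, the latter anti to the carbonyl, looked unlikely to change much. A weak attraction between the N3 lone pair and the N6 hydrogen at the transition state seemed able to lower the barrier a little, if the lone pair pointed that way. The gas phase, with nothing around the molecule to stabilize the more polar planar form, also appeared to keep the barrier moderate.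

The calculation follows O4 around the bond C7-N3 from one stationary geometry to the next. The side of O4 is held by C1 before the turn and by C5 after the turn. The dihedral angle O4-C7-N3-C1 runs from about -15° before the turn to 61° at the transition state and to about 155° after the turn. The torsion O4-C7-N3-C5 goes from about -170° through -60° in the transition state to about 0°. At the transition state both groups on N3 lean toward O4, one on each face of the carbonyl plane. C7-N3 is 1.38 Å before the turn, 1.44 Å at the transition state and 1.37 Å after the turn. The guess of 1.45 Å for the axis at the transition state turned out 0.01 Å too long. The total of the bond angles around N3 goes from 355° before the turn to about 330° at the transition state and to 356° after the turn. The remaining bonds at C7 complete the geometric account. C7-O4 runs from 1.22 Å through 1.21 Å in the transition structure to 1.22 Å. C7-N6 is 1.38 Å before the turn, 1.36 Å at the saddle and 1.38 Å after the turn. The twist about C7-N6 (zero when flat) keeps the value about 0° from start to end. The measure is gas-phase electronic energy, from the starting form. The path crosses a barrier of 8.0 kcal/mol. The barrier is that of one starting conformer. End minus start is 0.7 kcal/mol, too little to call one the lower. Only one of the two paths over the top was followed. The guess of 12.0 kcal/mol for the barrier came out 4.0 kcal/mol too high. OrbMol v2 aims to copy ωB97M-V in def2-TZVPD.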